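A: Walk me along this from the far end. `[RhH2+:6]<-1<-2(<-[CH:4](CCc3[nH]c4ccccc4c(c3)=O)=[CH2:1]1)(<-[P:3](C)(C)c1ccccc1[P:5]2(C)C)<-[OH]C>>[RhH+:6]<-1([C@@H:4](CCc2[nH]c3ccccc3c(=O)c2)[CH3:1])(<-[OH]C)<-[P:3](C)(C)c2ccccc2[P:5]1(C)C`

B: The far end is a benzene ring fused to a six-membered ring that holds a nitrogen carrying hydrogen and a carbonyl, together a quinolone. Beside that nitrogen, two methylene groups lead to C4, which is double-bonded to the terminal C1, and this pair sits side-on on Rh6. H6 sits on Rh6 as well, beside a second hydride.

A: In the starting complex Rh6 holds bis(dimethylphosphino)benzene and methanol. The system is a singly charged cation, computed without a counterion.

B: The drawing shows an insertion of an alkene into one rhodium-hydrogen bond of a cationic dihydride.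

A: At the start the alkene is already lined up with the bond from Rh6 to H6. One arrangement of the ligands was computed.

B: OrbMol v2 (a neural network potential) yielded both energies and geometries.

A: A forecaster was given a note on the starting form, the drawing and the kind of step, and no number. It took the cationic rhodium as electron-poor and thought that little reorganisation was needed before the hydrogen moved, with the compact chelate and the labile methanol offering little resistance. It read the tether as remote, steering hydrogen to C1 and leaving the metal on C4, and it allowed the slightly crowded secondary alkyl only a modest cost, which led it to a small barrier. It judged the exchange of a metal-hydrogen bond and a pi bond for a carbon-hydrogen bond and a metal-carbon bond favourable. It set the unsaturated product and the weakly held secondary alkyl against that gain, let an agostic contact or the tether repay part of the cost, and settled on a net downhill step. It pictured an early saddle, with the hydrogen still largely held by the metal.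

B: What happens at the reacting atoms? C1-H6 forms while Rh6-H6 and Rh6-C1 turn into an agostic contact. In the reactant form the angle C4-Rh6-H6 is about 105°, at the transition state about 85°, in the product form 70°.

A: Rh6-H6 measures 1.62 Å in the transition state, against 1.58 Å in the reactant form and 1.84 Å in the product form. On Rh6-H6 in the transition structure the forecaster offered 1.66 Å, which is 0.04 Å too long.

B: Rh6-C1 goes from 2.25 Å in the reactant form to 2.23 Å at the saddle point and to 2.30 Å in the product form. C4-C1 is 1.42 Å in the transition structure, against 1.37 Å in the reactant form and 1.50 Å in the product form. At the saddle point Rh6-C4 is 2.15 Å, in the product form 2.06 Å.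

A: What of the phosphorus donors? At the transition state Rh6-P5 measures 2.32 Å; it is 2.36 Å in the reactant form and 2.22 Å in the product form. Rh6-P3 passes from 2.25 Å in the reactant form to 2.30 Å at the transition state and to 2.35 Å in the product form.

B: Where does the hydrogen end up? At the end H6 and C1 are held by Rh6 in an agostic contact that is not drawn. In the product form C1-H6 reads 1.19 Å. The saddle-point length of C1-H6 is left out, as the method fixes it less well.

A: What about the energies? OrbMol v2 aims to copy ωB97M-V/def2-TZVPD, and a small network taught at this level on like steps corrected its electronic energies. The electronic energies contain no zero-point energy, and a hydrogen moves in this step. Barriers count from the starting form, as gas-phase electronic energy.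

B: The computation gives a barrier that comes to 3.2 kcal/mol. One initial conformer lies behind the barrier. On the barrier the forecaster named 6.0 kcal/mol, which is 2.8 kcal/mol too high.

A: Counted from the start, the final form is 2.7 kcal/mol lower. For the end minus the start the forecast came to -9.0 kcal/mol, 6.3 kcal/mol too low.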